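How far along its path does the saddle point of this step lie, and where does that stand among steps of its kind?

Let us begin at the reactant end of the path, where two separate molecules are still intact and nothing has started to change. The step as drawn is `COC(=O)[N-:5]/[N+:2](C)=[N:6]/C.CC(=O)O[CH:8]=[CH2:7]>>COC(=O)[N:5]1[N:2](C)[N:6](C)[CH2:7][C@@H:8]1OC(C)=O`.

As drawn, from left to right, this step is a 1,3-dipolar cycloaddition of an azimine to an alkene.

Take the left-hand molecule first and read along its chain of three nitrogens. N5, at one end, carries the formal negative charge and a methoxycarbonyl group. N2, in the middle, carries the formal positive charge and a methyl group; a single bond joins it to N5 and a double bond joins it to N6. N6, at the other end, carries a methyl group of its own.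

Now the right-hand molecule, which is vinyl acetate. Its double bond joins C7, a methylene end with two hydrogens, to C8, which holds one hydrogen and the acetoxy group, attached through oxygen.

Next, let us see which bonds have to change to get from these two molecules to the product. The two ends of the nitrogen chain each meet one carbon of the alkene, with N6 going to C7 and N5 going to C8. N6-C7 forms, and N5-C8 forms. N6-N2 drops to a single bond, and C7-C8 drops to a single bond. Two bonds form and none breaks, and all four of these changes belong to the same step.

The product is a five-membered ring of three nitrogens and two carbons, and the drawn structure carries no formal charges. Look at what each atom of that ring bears. N5 keeps its methoxycarbonyl group, and N2 and N6 keep their methyl groups. C7 is now a methylene group in the ring, with its two hydrogens. C8 keeps its hydrogen and its acetoxy group, and it is drawn as a stereocentre of one configuration, bonded to N5.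

Between the two ends stands the transition state, which has the exo shape.

A bond's progress is the share made of its change in Wiberg bond order from end to end of the path; the energies, electronic, in the gas phase, at B3LYP-D3(BJ)/def2-SVP, count from the complex of the two partners.

The barrier comes to 16.2 kcal/mol, the reaction energy to -29.5 kcal/mol.

At the saddle point N6-C7 measures 2.07 Å (bond order 0.43) and N5-C8 measures 2.15 Å (bond order 0.32).

At the saddle point the two forming bonds have come 38% of their way on the mean; its class, 45 steps computed alike, has a median of 39%, with eight of ten from 35% to 41%: this step lies inside that span.

Up to a reaction energy of -26.9 kcal/mol, their median, these steps make up the more downhill half, with saddle points at a median of 38%; the other half at 40%: in this class the bonds have come less far at the saddle points of the more downhill steps; this step is of the more downhill half.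

From class to class: of the 87 classes computed alike, the third whose median reaction energies are the most downhill (-107.9 kcal/mol to -31.5 kcal/mol) has its classes' saddle points at a median of 27%, the middle third 39%, the third at the uphill end (-9.5 kcal/mol to +39.7 kcal/mol) 51%; this step's class, at -26.9 kcal/mol, is of the middle third; for related steps textbooks know this direction, the more downhill the earlier the saddle point, as the Hammond postulate.

Within 4 points of the median of this step's class: there lie eight of ten or more of its steps, and so much a next step of the class has to allow for; less far the more downhill that next step is.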